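`O=[C:6]=[CH:9]Br.FC(F)[CH:3]=[O:5]>>O=[C:6]1[C@H:9](Br)[C@H:3](C(F)F)[O:5]1`

`O=[C:6]=[CH:9]Br.C1COC([CH:3]=[O:5])O1>>O=[C:6]1[C@H:9](Br)[C@H:3](C2OCCO2)[O:5]1`

One class holds both reactions shown: taken from left to right as drawn, either one is a [2+2] cycloaddition of a ketene with a carbonyl compound to a beta-lactone.

Same in both: the left-hand side holds the ketene, with C6 as its carbonyl carbon, double-bonded to C9, and with bromine and hydrogen on C9. Beside it stands an aldehyde, with C3 double-bonded to O5, one hydrogen on C3, and the varied group as the other substituent. The right-hand side of each member is a single molecule, a beta-lactone with a four-membered ring. Going round, that ring runs C6, C9, C3, O5 and back to C6. Two bonds are new on the right: C9-C3 forms and C6-O5 forms. Two double bonds are gone: C9-C6 drops to a single bond, and C3-O5 drops to a single bond.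

The one change is the group on C3. In the difluoromethyl member, it is a carbon bearing two fluorines and one hydrogen. In the 1,3-dioxolan-2-yl member, it is a five-membered ring of three carbons and two oxygens, attached through the carbon between the two oxygens. On both sides the group stands directly on C3, an atom whose bonds change. On the right, that puts it on a ring atom, outside the ring, with C3 bonded to C9 and O5.

Both reaction energies are defined alike: the difference between the separate, relaxed molecules of the two sides, with the left-hand side subtracted; gas phase and electronic energy are common to the four reaction energies; the four numbers rest on the structures optimised at B3LYP-D3(BJ)/def2-SVP; reaction energies are ranked with their signs, the more negative being the lower, and not ranked at 1.0 kcal/mol or less apart.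

The reaction energies at B3LYP-D3(BJ)/def2-SVP are -38.9 kcal/mol (the difluoromethyl member) and -40.3 kcal/mol (the 1,3-dioxolan-2-yl member): the 1,3-dioxolan-2-yl member is lower in reaction energy by 1.4 kcal/mol.

At B3LYP-D3(BJ)/def2-TZVP, -32.5 kcal/mol is computed as the reaction energy of the difluoromethyl member, -33.4 kcal/mol as that of the 1,3-dioxolan-2-yl member: too close to call, the difference being 0.9 kcal/mol.

Subtracting the difluoromethyl member's reaction energy from the 1,3-dioxolan-2-yl member's gives the energy of a formal exchange: the 1,3-dioxolan-2-yl member's reaction forwards, the difluoromethyl member's backwards.

Between B3LYP-D3(BJ)/def2-SVP and B3LYP-D3(BJ)/def2-TZVP the shifts in reaction energy are +6.4 kcal/mol for the difluoromethyl member, +6.9 kcal/mol for the 1,3-dioxolan-2-yl member; the difference was -1.4 kcal/mol and becomes -0.9 kcal/mol: a change of 0.5 kcal/mol.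

Within the class (461 counted pairs from 357 reactions), by size, reaction energies shift by 6.2 kcal/mol in the median and differences change by 0.4 kcal/mol; eight in ten differences change by no more than 1.1 kcal/mol; a lower member is named at B3LYP-D3(BJ)/def2-SVP in 393 pairs; at B3LYP-D3(BJ)/def2-TZVP that member stays lower in 382, gives way in none, and the call is too close in 11; that count includes this pair.

For one more pair from the class, estimate the difference at B3LYP-D3(BJ)/def2-TZVP by the one at B3LYP-D3(BJ)/def2-SVP; eight times out of ten the two lie within 1.1 kcal/mol; the ranking is kept in 382 of 393 ranked pairs; one reaction energy alone shifts by 6.2 kcal/mol in the median, at least double the 0.4 kcal/mol of a difference; the counts compare one setting with the other and give no verdict on either level.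

Held against that rule, this pair's difference changes by 0.5 kcal/mol, within the rule's 1.1 kcal/mol; the 1,3-dioxolan-2-yl member lies lower at B3LYP-D3(BJ)/def2-SVP, while at B3LYP-D3(BJ)/def2-TZVP no lower member can be named.

How often such an estimate holds was counted on some computed cases of the class; for further cases it may hold less often.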